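`C[C:8]#[N+:1][S-:7].CCN(C)[C:5]#[N:4]`

Look at what hangs on the reacting atoms. On one partner a methyl group sits on C8, and C8 is joined to N1, which carries S7 at the end of the chain. On the other partner C5 is the cyano carbon. It bears an amino nitrogen with an ethyl group and a methyl group, and N4 is the cyano nitrogen at the open end. The reaction as drawn is `C[C:8]#[N+:1][S-:7].CCN(C)[C:5]#[N:4]>>CCN(C)[c:5]1[s:7][n:1][c:8](C)[n:4]1`.

As drawn, from left to right, this step is a 1,3-dipolar cycloaddition of a nitrile sulfide to a nitrile.

Two bonds form, C8-N4 and S7-C5. The product carries a ring of five atoms: one sulfur, two nitrogens and two carbons, with the amino group and the methyl group still attached.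

For anyone planning this step, the questions are plain. How high is the pass between the two separated molecules and the ring? And when somebody quotes a barrier for this one saddle point, which number do they mean, and how far apart do the candidates lie?

From here on, energies are given in electronic energy at ωB97M-V/def2-TZVP//B3LYP-D3(BJ)/def2-SVP in the gas phase, unless something else is named, and a barrier is counted from the separated molecules. The calculation gives the step a barrier in electronic energy above the separated molecules at ωB97M-V/def2-TZVP//B3LYP-D3(BJ)/def2-SVP in the gas phase that comes to 5.4 kcal/mol.

Now walk through the other kinds of energy, one at a time. Zero-point energy is the vibrational energy a molecule keeps even at absolute zero, the jiggle that no cooling removes. With that term included, the step has a barrier in electronic energy with zero-point energy above the separated molecules at ωB97M-V/def2-TZVP//B3LYP-D3(BJ)/def2-SVP in the gas phase that comes to 6.5 kcal/mol. Going from electronic energy to electronic energy with zero-point energy at B3LYP-D3(BJ)/def2-SVP in the gas phase raises the barrier, counted from the separated molecules, by 1.1 kcal/mol.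

Enthalpy is the next stop. Here the step has a barrier in enthalpy above the separated molecules at ωB97M-V/def2-TZVP//B3LYP-D3(BJ)/def2-SVP in the gas phase that comes to 6.0 kcal/mol. Going from electronic energy to enthalpy at B3LYP-D3(BJ)/def2-SVP in the gas phase moves the barrier, counted from the separated molecules, by 0.6 kcal/mol, which counts as about the same.

Then comes free energy, in its plain harmonic form. This treatment gives a barrier in free energy (harmonic, 1 atm) above the separated molecules at ωB97M-V/def2-TZVP//B3LYP-D3(BJ)/def2-SVP in the gas phase that comes to 17.5 kcal/mol. Going from electronic energy to free energy (harmonic, 1 atm) at B3LYP-D3(BJ)/def2-SVP in the gas phase raises the barrier, counted from the separated molecules, by 12.1 kcal/mol.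

The saddle point and the two molecules stay the same in the next figure, and only the handling of the low vibrations is changed. With the low modes after Grimme, the step has a barrier in free energy (low modes after Grimme, 1 atm) above the separated molecules at ωB97M-V/def2-TZVP//B3LYP-D3(BJ)/def2-SVP in the gas phase that comes to 18.4 kcal/mol. Going from electronic energy to free energy (low modes after Grimme, 1 atm) at B3LYP-D3(BJ)/def2-SVP in the gas phase raises the barrier, counted from the separated molecules, by 13.0 kcal/mol.

Two entries remain, with the standard state switched to the molar one. The harmonic treatment then gives a barrier in free energy (harmonic, 1 M) above the separated molecules at ωB97M-V/def2-TZVP//B3LYP-D3(BJ)/def2-SVP in the gas phase that comes to 15.6 kcal/mol. The low-mode treatment gives a barrier in free energy (low modes after Grimme, 1 M) above the separated molecules at ωB97M-V/def2-TZVP//B3LYP-D3(BJ)/def2-SVP in the gas phase that comes to 16.5 kcal/mol.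

That leaves the question of where the step leads. The step ends at a -55.0 kcal/mol reaction energy in electronic energy between the minima at the two ends of the path at ωB97M-V/def2-TZVP//B3LYP-D3(BJ)/def2-SVP in the gas phase. The same path shows a -48.1 kcal/mol reaction energy in electronic energy between the minima at the two ends of the path at B3LYP-D3(BJ)/def2-SVP in the gas phase.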